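Student: When a paper gives a barrier for this ring closure, how much of that number belongs to the level of theory?

Tutor: Start with the bonds in `Clc1ccc([C:5]#[N+:4][S-:1])cc1.C[C:6]#[C:3]C(F)F>>C[c:6]1[c:5](-c2ccc(Cl)cc2)[n:4][s:1][c:3]1C(F)F`. Two new bonds have to be made, C5-C6 and S1-C3. Nothing has to break outright: C5-N4 and C6-C3, both drawn as triple bonds, remain as links of the product ring. Now read the left side slowly. In `[S-:1][N+:4]#[C:5]c1ccc(Cl)cc1`, S1 carries the formal negative charge and N4 the formal positive one, and the chlorophenyl ring stands on C5. In `C[C:6]#[C:3]C(F)F`, C6 bears the methyl group and C3 the difluoromethyl group. S1 ends up joined to C3, and C5 to C6, so a ring closes. It has five atoms: S1, N4, C5, C6 and C3.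

As drawn, from left to right, this step is a 1,3-dipolar cycloaddition of a nitrile sulfide to an alkyne.

The structures leave some questions open. How high is the saddle point above the complex? How far apart are the two ends of the path? And how large is the difference when the same structures are taken at another level?

The saddle point and the minima on both sides were optimised at B3LYP-D3(BJ)/def2-SVP, and every other level here is a single point on those structures. One convention comes before any number: unless something else is named, an energy here is an electronic energy at B3LYP-D3(BJ)/def2-SVP in the gas phase, and a barrier is counted from the complex of the two partners.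

For this step the calculation finds a barrier in electronic energy above the complex of the two partners at B3LYP-D3(BJ)/def2-SVP in the gas phase that comes to 18.5 kcal/mol. The same pair of minima gives a reaction energy of -67.2 kcal/mol in electronic energy between the minima at the two ends of the path at B3LYP-D3(BJ)/def2-SVP in the gas phase.

Take the functional next and leave the basis set in place, which brings us to PBE0-D3(BJ)/def2-SVP. On the same optimised structures, the result is a barrier in electronic energy above the complex of the two partners at PBE0-D3(BJ)/def2-SVP//B3LYP-D3(BJ)/def2-SVP in the gas phase that comes to 17.1 kcal/mol. The minima give a reaction energy of -78.4 kcal/mol in electronic energy between the minima at the two ends of the path at PBE0-D3(BJ)/def2-SVP//B3LYP-D3(BJ)/def2-SVP in the gas phase. Going from B3LYP-D3(BJ)/def2-SVP to PBE0-D3(BJ)/def2-SVP//B3LYP-D3(BJ)/def2-SVP, in electronic energy in the gas phase, lowers the barrier, counted from the complex of the two partners, by 1.4 kcal/mol.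

Now keep that functional and change the basis set, which brings us to PBE0-D3(BJ)/def2-TZVP. The saddle point again stays as it was optimised, and the calculation arrives at a barrier in electronic energy above the complex of the two partners at PBE0-D3(BJ)/def2-TZVP//B3LYP-D3(BJ)/def2-SVP in the gas phase that comes to 16.5 kcal/mol. For the minima, the single points give a reaction energy of -79.6 kcal/mol in electronic energy between the minima at the two ends of the path at PBE0-D3(BJ)/def2-TZVP//B3LYP-D3(BJ)/def2-SVP in the gas phase. Set against the level of the geometry, going from B3LYP-D3(BJ)/def2-SVP to PBE0-D3(BJ)/def2-TZVP//B3LYP-D3(BJ)/def2-SVP, in electronic energy in the gas phase, lowers the barrier, counted from the complex of the two partners, by 2.0 kcal/mol.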